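`CC(=O)[C:2]#[N+:1][S-:4].c1coc([C:7]#[N:5])n1`

Two bonds to make, C2-N5 and S4-C7, and none to break outright, in this drawing: `CC(=O)[C:2]#[N+:1][S-:4].c1coc([C:7]#[N:5])n1>>CC(=O)[c:2]1[n:1][s:4][c:7](-c2ncco2)[n:5]1`. The step drawn here, read from left to right, is a 1,3-dipolar cycloaddition of a nitrile sulfide to a nitrile. C2-N5 joins the carbon of the nitrile sulfide to the nitrogen of the cyano group, and S4-C7 joins its terminal sulfur to the cyano carbon. The left side has two molecules. The nitrile sulfide is a chain of three atoms, C2, N1 and S4, with a triple bond C2-N1, a formal plus charge on N1 and a formal minus charge on S4. C2 carries an acetyl group, attached through its carbonyl carbon. The partner is an oxazole, a five-membered ring of one oxygen, one nitrogen and three carbons. Its cyano group, with C7 triple-bonded to N5, stands on the ring carbon between oxygen and nitrogen. The right side has one neutral molecule with a five-membered thiadiazole ring, made up of C2, N1, S4, C7 and N5. C2-N1 and N5-C7, triple bonds on the left, are ring bonds on the right. In the product, C2 has N1, N5 and the acetyl carbon as neighbours; C7 has S4, N5 and a carbon of the oxazole ring. Each reaction energy is taken between the separate, relaxed molecules of the two sides; electronic energies in the gas phase are used throughout; the geometries come from B3LYP-D3(BJ)/def2-SVP and stay the same at both levels. For this step the calculation gives a reaction energy of -58.2 kcal/mol at B3LYP-D3(BJ)/def2-SVP and of -55.2 kcal/mol at B3LYP-D3(BJ)/def2-TZVP; the shift is +3.0 kcal/mol. In this class, with 61 steps counted, the median shift is +3.3 kcal/mol, with eight of ten between +2.6 kcal/mol and +4.0 kcal/mol; this step, one of those counted, lies inside that span. Given a further step of the class, the estimate of the reaction energy at B3LYP-D3(BJ)/def2-TZVP is the value at B3LYP-D3(BJ)/def2-SVP plus 3.3 kcal/mol; the margin is 0.7 kcal/mol, that span's farthest reach from its median; the margin is on the shift between the two levels alone, not on how accurate either level is. On this step: -58.2 kcal/mol plus 3.3 kcal/mol gives -54.9 kcal/mol; the calculation at B3LYP-D3(BJ)/def2-TZVP has -55.2 kcal/mol, a gap of 0.3 kcal/mol, inside the margin. For steps of this kind the more reliable ωB97M-V/def2-TZVP puts the reaction energy about 8 kcal/mol lower than B3LYP-D3(BJ)/def2-TZVP does, which would make it about -63 kcal/mol for this step.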